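Start with what the drawing itself settles. The reaction as drawn for the methyl member is `C=C/[CH:1]=[N+:9](/C)[O-:8].C/[CH:6]=[CH:4]/C>>C=C[C@@H:1]1[N:9](C)[O:8][C@H:4](C)[C@H:6]1C`. The nitrone `C=C/[CH:1]=[N+:9](/C)[O-:8]` carries a vinyl group on C1 and a methyl group on N9, and O8 is its other end. The alkene `C/[CH:6]=[CH:4]/C` has a methyl group on each of C6 and C4. The formyl member keeps the same nitrone and the methyl group on C4, but its alkene is `C/[CH:4]=[CH:6]/C=O`, with a formyl group on C6. The one change sits on an atom that gains a bond. In both members C1-C6 forms and O8-C4 forms. A ring of five atoms closes in each product, made of C1, N9, O8, C4 and C6.

What can be said from these structures alone? The forecaster reasoned that the formyl group would lower the empty orbital of the alkene and narrow the frontier gap to the nitrone. The forecaster thought that two methyl groups would leave a large frontier gap. The forecaster expected the formyl member to have the lower barrier, and it expected a gap between a strongly activated alkene and an essentially unactivated one.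

Unless something else is named, barriers are counted from the separated molecules and given in electronic energy, in the gas phase, at ωB97M-V/def2-TZVP//B3LYP-D3(BJ)/def2-SVP. The blind forecast that the formyl member would have the lower barrier holds: the barrier in electronic energy above the separated molecules at ωB97M-V/def2-TZVP//B3LYP-D3(BJ)/def2-SVP in the gas phase for the methyl member, 17.2 kcal/mol, is higher than that for the formyl member, 7.9 kcal/mol. In the calculation, the barrier in electronic energy above the separated molecules at ωB97M-V/def2-TZVP//B3LYP-D3(BJ)/def2-SVP in the gas phase of the formyl member lies 9.3 kcal/mol below that of the methyl member. On the width of that gap, the blind forecast of 5.0 kcal/mol for the gap by which the formyl member would lie below the other, both barriers taken in electronic energy above the separated molecules at ωB97M-V/def2-TZVP//B3LYP-D3(BJ)/def2-SVP in the gas phase, came out 4.3 kcal/mol too small. Is the order of the two barriers tied to one method? The barrier in electronic energy above the separated molecules at B3LYP-D3(BJ)/def2-SVP in the gas phase for the formyl member, 4.3 kcal/mol, is lower than that for the methyl member, 13.2 kcal/mol.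

Two barriers leave open what happens at the reacting atoms. For what comes now, by bond order is meant the Wiberg bond order in the IAO basis, by charge the IAO charge, at B3LYP-D3(BJ)/def2-SVP. The bond at the changed atom is the one to ask about: how long is C1-C6 at each transition state? C1-C6 at the transition state of the methyl member, 2.16 Å, is shorter than that bond at the transition state of the formyl member, 2.37 Å. And O8-C4, the other forming bond? O8-C4 at the transition state of the methyl member, 2.05 Å, is longer than that bond at the transition state of the formyl member, 1.75 Å. How do the two bonds stand within each member? C1-C6 and O8-C4 are about equally far along at the transition state of the methyl member, whereas O8-C4 is further along than C1-C6 at the transition state of the formyl member. Where on the path does each transition state lie? The transition state is central in both members. And where does the step end? The reaction energy in electronic energy between the separate, relaxed molecules of the two sides at ωB97M-V/def2-TZVP//B3LYP-D3(BJ)/def2-SVP in the gas phase for the methyl member, -30.7 kcal/mol, is lower than that for the formyl member, -27.4 kcal/mol.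

Then the charges, beginning at the atom that bears the change: what sits on C6? The charge on C6 at the transition state of the formyl member, -0.28 e, is more negative than that at the transition state of the methyl member, -0.17 e. Its neighbour C4 comes next: the charge on C4 at the transition state of the methyl member, -0.05 e, is more negative than that at the transition state of the formyl member, 0.03 e. On the nitrone side, the charge on C1 at the transition state of the formyl member, 0.00 e, is more positive than that at the transition state of the methyl member, -0.04 e. That leaves O8, the atom of the nitrone that meets C4. The charge on O8 at the transition state of the methyl member, -0.43 e, is more negative than that at the transition state of the formyl member, -0.37 e. Does the charge on O8 go along with the barrier in this pair?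

In this pair the lower barrier in electronic energy above the separated molecules at ωB97M-V/def2-TZVP//B3LYP-D3(BJ)/def2-SVP in the gas phase goes with the less negative charge on O8 at the transition state.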